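`[CH:5]#[N+:3][NH-:7].C[C:9](CO)=[CH2:2]`

Notes to self on what "the barrier" means for this cycloaddition. The ring in which the bonds change has five atoms at the transition state: C5, N3 and N7 from `[CH:5]#[N+:3][NH-:7]`, C9 and C2 from `[CH2:2]=[C:9](C)CO`. Reading the drawn structures: C5-C9 forms and N7-C2 forms, which closes the ring of `C[C@:9]1(CO)[CH:5]=[N:3][NH:7][CH2:2]1`. C9 is the alkene carbon that carries the methyl and the hydroxymethyl group, and C2 is the methylene end. C9-C2 drops to a single bond. C5 ends up doubly bonded to N3, and N7 keeps its hydrogen. The whole thing with labels: `[CH:5]#[N+:3][NH-:7].C[C:9](CO)=[CH2:2]>>C[C@:9]1(CO)[CH:5]=[N:3][NH:7][CH2:2]1`.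

Questions to keep open. How high is the saddle point above the two separate molecules? Does that height stay put when the kind of energy is changed, and which change of kind moves it at all?

Convention before any energy: unless something else is named, an energy here is an electronic energy at ωB97M-V/def2-TZVP on geometries from B3LYP-D3(BJ)/def2-SVP in the gas phase, and a barrier is counted from the separated molecules. With that fixed, the calculation finds a 10.0 kcal/mol barrier in electronic energy above the separated molecules at ωB97M-V/def2-TZVP//B3LYP-D3(BJ)/def2-SVP in the gas phase. This is the bare number, and everything below is the same saddle point quoted differently.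

Zero-point energy comes next: going from electronic energy to electronic energy with zero-point energy at B3LYP-D3(BJ)/def2-SVP in the gas phase raises the barrier, counted from the separated molecules, by 1.5 kcal/mol. The saddle point then stands at an 11.5 kcal/mol barrier in electronic energy with zero-point energy above the separated molecules at ωB97M-V/def2-TZVP//B3LYP-D3(BJ)/def2-SVP in the gas phase.

The enthalpy of activation is the enthalpy of the transition state minus that of the starting molecules. For this step, going from electronic energy to enthalpy at B3LYP-D3(BJ)/def2-SVP in the gas phase moves the barrier, counted from the separated molecules, by 0.8 kcal/mol, which counts as about the same. Quoted that way the computed value is a 10.8 kcal/mol barrier in enthalpy above the separated molecules at ωB97M-V/def2-TZVP//B3LYP-D3(BJ)/def2-SVP in the gas phase.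

Now free energy, where I need to watch which variant I am quoting. In the plain harmonic treatment, going from electronic energy to free energy (harmonic, 1 atm) at B3LYP-D3(BJ)/def2-SVP in the gas phase raises the barrier, counted from the separated molecules, by 13.1 kcal/mol. That leaves a 23.1 kcal/mol barrier in free energy (harmonic, 1 atm) above the separated molecules at ωB97M-V/def2-TZVP//B3LYP-D3(BJ)/def2-SVP in the gas phase.

What does the handling of the low modes do? With them treated after Grimme, the result is a 23.3 kcal/mol barrier in free energy (low modes after Grimme, 1 atm) above the separated molecules at ωB97M-V/def2-TZVP//B3LYP-D3(BJ)/def2-SVP in the gas phase.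

Finally the standard state. Keeping the harmonic treatment and changing the standard state yields a 21.2 kcal/mol barrier in free energy (harmonic, 1 M) above the separated molecules at ωB97M-V/def2-TZVP//B3LYP-D3(BJ)/def2-SVP in the gas phase. With both choices changed, going from electronic energy to free energy (low modes after Grimme, 1 M) at B3LYP-D3(BJ)/def2-SVP in the gas phase raises the barrier, counted from the separated molecules, by 11.4 kcal/mol. The number I will quote when a free energy is asked for is a 21.4 kcal/mol barrier in free energy (low modes after Grimme, 1 M) above the separated molecules at ωB97M-V/def2-TZVP//B3LYP-D3(BJ)/def2-SVP in the gas phase.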